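`CC[C:4](C(=O)OC)=[N+:2]=[N-:9].OC[C:5]#[CH:6]>>CC[C@:4]1(C(=O)OC)[N:2]=[N:9][C:5](CO)=[CH:6]1`

`CC[C:4](C(=O)OC)=[N+:2]=[N-:9].C[C:5]#[CH:6]>>CC[C@:4]1(C(=O)OC)[N:2]=[N:9][C:5](C)=[CH:6]1`

One class holds both reactions shown: taken from left to right as drawn, either one is a 1,3-dipolar cycloaddition of a diazo compound to an alkyne.

Same in both: the left-hand side starts from one diazo compound, whose C4 carries an ethyl group and an ester group and is joined to the diazo unit N2 and N9, with a formal plus on N2 and a formal minus on N9. Its partner is a terminal alkyne, C5 triple-bonded to C6, with one hydrogen on C6. In the hydroxymethyl member and the methyl member alike, the right-hand side is one molecule, a five-membered ring of C4, N2, N9, C5 and C6, with no formal charges. Two bonds are new there: C4-C6 forms and N9-C5 forms, and they close the ring. C4-N2 drops to a single bond. C6-C5 is a triple bond on the left and a double bond on the right. No bond is gone altogether. The one changed group sits on C5: a hydroxymethyl group in the hydroxymethyl member, a methyl group in the methyl member. On each side that is directly on an atom whose bonds change: the alkyne carbon on the left, the ring carbon bonded to N9 and C6 on the right.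

Lower means further towards the negative; at 1.0 kcal/mol or less apart, two reaction energies are too close to call; the structures of reactants and products were optimised once, at B3LYP-D3(BJ)/def2-SVP, and both levels use them; one definition serves both members: right-hand side less left-hand side, taken between the separate, relaxed molecules of the two sides; the reaction energies compared are electronic ones, for the gas phase. At B3LYP/def2-SVP the reaction energy of the hydroxymethyl member is -40.5 kcal/mol and that of the methyl member -38.0 kcal/mol; the two differ by 2.5 kcal/mol, with the hydroxymethyl member the lower. The hydroxymethyl member has a reaction energy of -48.1 kcal/mol at B3LYP-D3(BJ)/def2-SVP, the methyl member one of -45.2 kcal/mol: a difference of 2.9 kcal/mol, and the hydroxymethyl member lies lower. Run the methyl member's reaction forwards and the hydroxymethyl member's backwards, on paper: the energy of that exchange is the methyl member's reaction energy less the hydroxymethyl member's. On going from B3LYP/def2-SVP to B3LYP-D3(BJ)/def2-SVP the reaction energy of the hydroxymethyl member shifts by -7.6 kcal/mol, the one of the methyl member by -7.2 kcal/mol; the difference between the two changes by 0.4 kcal/mol, from +2.5 kcal/mol to +2.9 kcal/mol. In this class, where 566 pairs of 491 reactions are counted, a reaction energy shifts by 6.8 kcal/mol in the median, a difference by 0.8 kcal/mol (sizes only); eight in ten differences change by 1.6 kcal/mol at most; ranking is possible at B3LYP/def2-SVP for 415 pairs: at B3LYP-D3(BJ)/def2-SVP the ranking comes out the same in 372, opposite in 7, too close to call in 36; this pair is one of the pairs counted for the class. For a pair of the class that was not counted, the difference at B3LYP/def2-SVP serves as the estimate at B3LYP-D3(BJ)/def2-SVP, to within 1.6 kcal/mol eight times out of ten; in 372 of the 415 ranked pairs the lower member stays the same; single reaction energies are shifted at least twice as much, 6.8 kcal/mol against 0.8 kcal/mol in the median; the accuracy of either level is not what these counts test. Held against that rule, this pair's difference changes by 0.4 kcal/mol, within the rule's 1.6 kcal/mol; at B3LYP/def2-SVP as at B3LYP-D3(BJ)/def2-SVP, the lower reaction energy belongs to the hydroxymethyl member.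

How often such an estimate holds was counted on some computed cases of the class; for further cases it may hold less often.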